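Which bonds change when this nitrile oxide meets acetylene, and what stands on each reacting atom?

Look first at what the drawing puts on the reacting atoms. In `O=[N+]([O-])c1ccc([C:4]#[N+:5][O-:7])cc1`, C4 carries a benzene ring with a nitro group at the position opposite, and its other neighbour is N5, which bears O7. In `[CH:2]#[CH:9]`, which is acetylene, C2 and C9 each carry one hydrogen and are bonded to one another. The right side is `O=[N+]([O-])c1ccc(-[c:4]2[n:5][o:7][cH:9][cH:2]2)cc1`. As drawn, from left to right, this step is a 1,3-dipolar cycloaddition of a nitrile oxide to an alkyne.

The molecule on the left has a chain of three labelled atoms, C4, N5 and O7, with a triple bond from C4 to N5, a formal positive charge on N5 and a formal negative charge on O7. Acetylene brings two carbons joined by a triple bond. The product is an isoxazole, a ring of five atoms, with the nitrophenyl group as its substituent at C4. Two bonds are new on the product side: C4-C2 and O7-C9. No pair of labelled atoms comes apart. C4-N5 and C2-C9, triple on the left, are double in a Kekulé drawing of the ring, and the formal charges on N5 and O7 are gone.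

Both levels are run on one set of geometries, from B3LYP-D3(BJ)/def2-SVP; reaction energies are differences between the separate, relaxed molecules of the two sides; the comparison is of electronic energies in the gas phase. This step's reaction energy reads -82.7 kcal/mol at M06-2X/def2-TZVP and -86.7 kcal/mol at ωB97M-V/def2-TZVP; the shift is -4.0 kcal/mol. For this class (373 counted steps), the shift has a median of -4.8 kcal/mol, eight of ten from -5.6 kcal/mol to -4.0 kcal/mol; this step is not among those counted; it lies at the upper end of that span. For a further step in this class, the reaction energy at ωB97M-V/def2-TZVP is estimated as the one at M06-2X/def2-TZVP less 4.8 kcal/mol, with a margin of 0.8 kcal/mol (how far that span reaches from its median); it is the shift's spread that the margin measures: how near either level comes to the true value is another matter. Applied to this step, the rule turns -82.7 kcal/mol into -87.5 kcal/mol (less 4.8 kcal/mol); the value computed at ωB97M-V/def2-TZVP is -86.7 kcal/mol, a gap of 0.8 kcal/mol, inside the margin; without the median shift the two values lie 4.0 kcal/mol apart.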